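`C[N+:2](=[CH2:9])[CH2-:3].c1cc([C:5]#[CH:4])co1`

The bonds to be made are C9-C4 and C3-C5, and none has to break, in the step we draw as `C[N+:2](=[CH2:9])[CH2-:3].c1cc([C:5]#[CH:4])co1>>C[N:2]1[CH2:9][CH:4]=[C:5](c2ccoc2)[CH2:3]1`. C9-N2 drops to a single bond, and C4-C5, drawn triple on the left, is drawn double on the right.

Let us stay with the drawing for a while and read across the arrow, because the labels tell us what joins what. On the left stands `[CH2:9]=[N+:2]([CH2-:3])C`. N2 bears a methyl group and a formal positive charge, C9 is a methylene end joined to N2 by the double bond, and C3 is a methylene end on N2 with the formal negative charge. Its partner is `[CH:4]#[C:5]c1ccoc1`. C4 is the alkyne carbon that carries the hydrogen, and C5 is the alkyne carbon that bears the furan ring. The atoms of that furan ring have no labels in the drawing, and we leave them alone.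

C9 pairs with C4 and C3 pairs with C5, so N2, C9, C4, C5 and C3 close into a ring of five atoms. On the right stands `C[N:2]1[CH2:9][CH:4]=[C:5](c2ccoc2)[CH2:3]1`. There N2 keeps its methyl group and carries no formal charge, C3 carries none either, and C5 keeps the furan ring.

The step drawn here, read from left to right, is a 1,3-dipolar cycloaddition of an azomethine ylide to an alkyne.

What is open for us is the place of the transition state on the path, the height of the climb to it, and the state of C9-C4 and C3-C5 as the path runs on. We fix our terms now: unless the sentence names something else, read every energy as electronic energy at B3LYP-D3(BJ)/def2-SVP in the gas phase and every barrier as measured from the complex of the two partners. Bond orders are Wiberg bond orders in the IAO basis and charges are IAO charges.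

Where does the transition state lie? The transition state is reached at 27% of the stretch of the path in which the bonds change.

How high is the climb to it? The calculation finds a barrier of 3.3 kcal/mol at B3LYP-D3(BJ)/def2-SVP in the gas phase, in electronic energy, above the complex of the two partners. Beside that barrier stands a barrier of 4.1 kcal/mol at ωB97M-V/def2-TZVP//B3LYP-D3(BJ)/def2-SVP in the gas phase, in electronic energy, above the complex of the two partners.

Is this transition state early or late? Early or late is judged here by the bond orders: on average the two forming bonds have come 18% of their way at the transition state (early under 40%, late over 60%), which makes it early; the place on the way, in per cent of the stretch, is a second measure. Along the path the bonds change in one stage.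

How far apart do C9 and C4, and C3 and C5, stand as we walk on along the path? At 50% of the stretch of the path in which the bonds change, the electronic energy at B3LYP-D3(BJ)/def2-SVP in the gas phase is 3.7 kcal/mol below the complex of the two partners, with C9-C4 at 2.14 Å (bond order 0.54), C3-C5 at 2.31 Å (0.43).

What do C9-C4 and C3-C5 show further along the stretch? At 98% of that stretch the energy is -64.4 kcal/mol, with C9-C4 at 1.57 Å (bond order 0.99), C3-C5 at 1.61 Å (0.94).

The path goes on beyond the point at 98% of that stretch: the energy there is still 15.6 kcal/mol above the minimum at the product end of the path. The step carries a -80.0 kcal/mol reaction energy at B3LYP-D3(BJ)/def2-SVP in the gas phase, in electronic energy, between the minima at the two ends of the path.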